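When `C[C:9]#[N+:2][CH2-:1]` meets `FC(F)[C:8]1=[CH:7]CCCC1`, which carbon of the ring double bond joins C1, and which joins C9?

Let us read the board slowly. In the open chain, C1 is a methylene end with a formal negative charge, N2 has a formal positive charge, and C9 carries a methyl group and a triple bond to N2. In the ring partner, C7 and C8 are the two carbons of the double bond. C8 carries the difluoromethyl group and C7 carries one hydrogen. Each end of the chain has to find one end of that double bond, and there are two ways to pair them.

One way is drawn as `C[C:9]#[N+:2][CH2-:1].FC(F)[C:8]1=[CH:7]CCCC1>>C[C:9]1=[N:2][CH2:1][C@:8]2(C(F)F)CCCC[C@H:7]12`. Here C9-C7 and C1-C8 form, and we call it by its full name: the path of the difluoromethyl-bearing carbon at unsubstituted carbon. The other way is drawn as `C[C:9]#[N+:2][CH2-:1].FC(F)[C:8]1=[CH:7]CCCC1>>C[C:9]1=[N:2][CH2:1][C@H:7]2CCCC[C@@:8]12C(F)F`. Here C9-C8 and C1-C7 form, and this is the path of the difluoromethyl-bearing carbon at substituted carbon. Each product is a five-membered ring fused to the six-membered ring. On each path C7-C8 drops to a single bond and N2-C9 drops to a double bond.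

Before we go on, we fix our terms: bond orders are Wiberg bond orders in the IAO basis and charges are IAO charges, at B3LYP-D3(BJ)/def2-SVP.

Now the open questions. What do the two new bonds look like at each transition state? What barrier does each path have? And what, if anything, tells the two transition states apart?

We take the two paths in turn. At its transition state, the path with C9-C7 has lengths of 2.38 Å for C9-C7 and 2.50 Å for C1-C8 at the transition state of the difluoromethyl-bearing carbon at unsubstituted carbon path. The optimised structure of its rival has lengths of 2.37 Å for C9-C8 and 2.50 Å for C1-C7 at the transition state of the difluoromethyl-bearing carbon at substituted carbon path.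

Now we need energies, and both paths share one zero. Unless something else is named, an energy here is an electronic energy at ωB97M-V/def2-TZVP on geometries from B3LYP-D3(BJ)/def2-SVP in the gas phase and a barrier is counted from the separated molecules. Each path has its barrier from that common start: the barrier in electronic energy above the separated molecules at ωB97M-V/def2-TZVP//B3LYP-D3(BJ)/def2-SVP in the gas phase on the difluoromethyl-bearing carbon at substituted carbon path, 7.6 kcal/mol, and that on the difluoromethyl-bearing carbon at unsubstituted carbon path, 8.6 kcal/mol, are about the same. We write the gap beside them: the barrier in electronic energy above the separated molecules at ωB97M-V/def2-TZVP//B3LYP-D3(BJ)/def2-SVP in the gas phase of the difluoromethyl-bearing carbon at unsubstituted carbon path and that of the difluoromethyl-bearing carbon at substituted carbon path lie 0.9 kcal/mol apart, which counts as about the same. On the verdict, the difluoromethyl-bearing carbon at substituted carbon path and the difluoromethyl-bearing carbon at unsubstituted carbon path lie too close to name a winner.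

So we turn to the transition states themselves. Where do they stand along their paths? In the calculation, the transition state is early in both paths.

How do the two new bonds stand against each other within each structure? We begin with the lengths: C9-C8 at the transition state of the difluoromethyl-bearing carbon at substituted carbon path, 2.37 Å, is shorter than C1-C7, 2.50 Å. On the rival path, C1-C8 at the transition state of the difluoromethyl-bearing carbon at unsubstituted carbon path, 2.50 Å, is longer than C9-C7, 2.38 Å.

Are the two bonds equally far along? At the transition state of the difluoromethyl-bearing carbon at substituted carbon path, C1-C7 and C9-C8 are about equally far along. Likewise, at the transition state of the difluoromethyl-bearing carbon at unsubstituted carbon path, C9-C7 and C1-C8 are about equally far along.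

Next we look at the charges. For the two atoms of the chain ends, the two paths are about the same in the charge on C9 and the charge on C1, all at the transition state. The ring carbons are where we look for a contrast between the paths. The calculation has a charge of -0.05 e on C8 at the transition state of the difluoromethyl-bearing carbon at substituted carbon path and a charge of -0.17 e on C7. The rival path has a charge of -0.15 e on C7 at the transition state of the difluoromethyl-bearing carbon at unsubstituted carbon path and a charge of -0.08 e on C8.

What about the two products? The reaction energy in electronic energy between the separate, relaxed molecules of the two sides at ωB97M-V/def2-TZVP//B3LYP-D3(BJ)/def2-SVP in the gas phase on the difluoromethyl-bearing carbon at unsubstituted carbon path, -76.8 kcal/mol, is lower than that on the difluoromethyl-bearing carbon at substituted carbon path, -75.2 kcal/mol.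

A second pair of barriers now goes on the board, for us to set beside the pair we already have. The barrier in electronic energy above the separated molecules at B3LYP-D3(BJ)/def2-SVP in the gas phase on the difluoromethyl-bearing carbon at substituted carbon path, 3.8 kcal/mol, is lower than that on the difluoromethyl-bearing carbon at unsubstituted carbon path, 4.9 kcal/mol.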